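`[Pd+:2]([c:1]1cccc(OC(c2ccc(-c3nnc(o3)C)cc2)=O)c1C#N)(<-[P:6](C(C)(C)C)(C(C)(C)C)C(C)(C)C)<-[OH:3][B-:4]1([c:5]2ccc(cc2)F)OCCO1`

Next to the metal sit an aryl ring held through C1, with a cyano group on the neighbouring ring carbon and an ester oxygen on the carbon after that, and a hydroxyl oxygen O3 that also holds boron B4. The step reads `[Pd+:2]([c:1]1cccc(OC(c2ccc(-c3nnc(o3)C)cc2)=O)c1C#N)(<-[P:6](C(C)(C)C)(C(C)(C)C)C(C)(C)C)<-[OH:3][B-:4]1([c:5]2ccc(cc2)F)OCCO1>>[Pd:2]([c:5]1ccc(cc1)F)([c:1]1c(c(OC(=O)c2ccc(-c3oc(nn3)C)cc2)ccc1)C#N)(<-[P:6](C(C)(C)C)(C(C)(C)C)C(C)(C)C)<-[OH:3][B:4]1OCCO1`. The step is an aryl transfer from boron to palladium (a transmetalation). Pd2-C5 forms and C5-B4 breaks. Pd2 carries tri-tert-butylphosphine through P6. On B4 sit O3, a para-fluorophenyl ring through C5 and the two oxygens of a five-membered ring with an ethylene link. The drawing leaves it out, but C5 bridges B4 and Pd2 from the start. The ester on the first aryl ring leads through a benzene ring to an oxadiazole with a methyl group. A neural network potential named OrbMol v2 supplied both geometries and energies.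

Working from the drawing alone, the forecaster read Pd2 as a cationic, unfinished square plane, with the strongly donating aryl C1 opposite the weakly held O3 and the very large phosphine opposite C5. As C5 already touched the metal, the forecaster judged much of the approach cost paid, and saw the step as mainly a shift of the C5-B4 sigma electrons onto palladium. The anionic, four-coordinate boron made its aryl group a good nucleophile in this reading, and the ring oxygens and O3 helped by stabilising the emerging three-coordinate boron. The para fluorine took a little from that nucleophile, the cyano-bearing aryl made the metal somewhat more electrophilic, and the remote ester and oxadiazole stayed spectators. The forecaster pictured a saddle point built on a ring of Pd2, O3, B4 and C5, with ring strain and the crowding from the tert-butyl groups keeping the barrier modest without letting it vanish. At that point the forecaster had the bond from C5 to palladium already fairly short and C5-B4 stretched, the carbon still shared between the two centres. The step looked clearly downhill to the forecaster, as charge separation collapsed and a strong metal-aryl bond formed, with part of the gain lost by placing C5 opposite the phosphine, beside C1, and by loosening the hold on O3.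

Now the calculation. Gas-phase electronic energy is meant, measured from the starting form, where nothing else is named. The step costs a barrier of 7.8 kcal/mol in electronic energy. The path was followed from one initial conformer. The same climb carries a free energy barrier of 6.2 kcal/mol at 298 K (low modes treated after Grimme). On the barrier in electronic energy the forecaster offered 8.0 kcal/mol, which is 0.2 kcal/mol too high. At the saddle point the four atoms on Pd2 pair off, C5 across from P6 and O3 across from C1. At the transition state Pd2-C5 reads 2.14 Å; it is 2.34 Å before the step and 2.02 Å after the step. The guess for the forming bond at the transition state, 2.17 Å, was 0.03 Å too long. Before the step C5-B4 is 1.64 Å, at the transition state 1.98 Å. The guess for the breaking bond at the saddle point, 1.87 Å, proved 0.11 Å too short. Pd2-C1 is 1.96 Å before the step, 1.97 Å at the saddle and 1.97 Å after the step. Pd2-O3 is 2.14 Å before the step and 2.19 Å at the saddle. At the saddle point Pd2-P6 reads 2.40 Å; it is 2.35 Å before the step and 2.49 Å after the step. The angle C1-Pd2-O3 reads 162° at the transition state, against 164° before the step and 162° after the step. The potential approximates ωB97M-V with def2-TZVPD. Turning to the end of the step, the step ends 5.3 kcal/mol below its start in electronic energy. In free energy at 298 K the end lies at -7.0 kcal/mol against the start. The end form faces a return barrier of 13.1 kcal/mol in electronic energy. For end minus start in electronic energy the guess was -13.0 kcal/mol, 7.7 kcal/mol too low. The remaining steps of the cycle were not computed.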